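`C[S@@H+:3][Si-:7](c1c(F)c(F)c(F)c(F)c1F)c1c(F)c(F)c(F)c(F)c1F`

Look first at what sits on the two reacting atoms. S3 carries a methyl group, the hydrogen H3 and a bond to silicon, and it bears a formal plus charge. Si7 carries two pentafluorophenyl rings and that bond to sulfur, and it bears a formal minus charge. Here is the reaction as drawn: `C[S@@H+:3][Si-:7](c1c(F)c(F)c(F)c(F)c1F)c1c(F)c(F)c(F)c(F)c1F>>C[S:3][SiH:7](c1c(F)c(F)c(F)c(F)c1F)c1c(F)c(F)c(F)c(F)c1F`. What changes between the two sides? H3 leaves sulfur and ends up on silicon: Si7-H3 forms, S3-H3 breaks, and both formal charges are gone on the right. The step drawn here, read from left to right, is a shift of a hydrogen from sulfur to silicon in the Lewis adduct of a silylene with a single thiol molecule, the second half of the insertion into the S-H bond, computed in the gas phase.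

You will meet the saddle point of this shift and the minima on both sides as structures optimised at B3LYP-D3(BJ)/def2-SVP. Every other level in this case is a single point on those structures. So what can you ask? How high is the barrier at the level of the structures? How much energy separates the two ends of the path? And how far do those two numbers differ from level to level? Take the levels one at a time.

Energies are given in electronic energy at B3LYP-D3(BJ)/def2-SVP in the gas phase and a barrier is counted from the minimum at the reactant end of the path, unless something else is named. The calculation gives a barrier of 20.9 kcal/mol above the minimum at the reactant end of the path, in electronic energy at B3LYP-D3(BJ)/def2-SVP in the gas phase. For the whole step you get a reaction energy that comes to -39.4 kcal/mol between the minima at the two ends of the path, in electronic energy at B3LYP-D3(BJ)/def2-SVP in the gas phase.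

Next, leave the dispersion term out of the energy and keep the structures. You now have a barrier of 18.9 kcal/mol above the minimum at the reactant end of the path, in electronic energy at B3LYP/def2-SVP//B3LYP-D3(BJ)/def2-SVP in the gas phase. That same single point yields a reaction energy that comes to -41.6 kcal/mol between the minima at the two ends of the path, in electronic energy at B3LYP/def2-SVP//B3LYP-D3(BJ)/def2-SVP in the gas phase. What does the dispersion term do to the barrier? At B3LYP-D3(BJ)/def2-SVP, in electronic energy, the D3(BJ) dispersion term raises the barrier, counted from the minimum at the reactant end of the path, by 2.0 kcal/mol.

Now turn to a level with another functional and another basis set. On the same structures it comes out with a barrier of 24.4 kcal/mol above the minimum at the reactant end of the path, in electronic energy at M06-2X/6-31G(d)//B3LYP-D3(BJ)/def2-SVP in the gas phase. For the whole step, this single point delivers a reaction energy that comes to -41.9 kcal/mol between the minima at the two ends of the path, in electronic energy at M06-2X/6-31G(d)//B3LYP-D3(BJ)/def2-SVP in the gas phase. How far does that barrier stand from the one at the level of the structures? Set against B3LYP-D3(BJ)/def2-SVP, M06-2X/6-31G(d)//B3LYP-D3(BJ)/def2-SVP raises the barrier, counted from the minimum at the reactant end of the path, by 3.5 kcal/mol; both barriers are in electronic energy in the gas phase.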